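Look at what the drawing gives you: `C/[N:7]=[C:2](\C)[O:8][C:1](=O)c1cccc(C#N)c1>>C[N:7]([C:2](C)=[O:8])[C:1](=O)c1cccc(C#N)c1`. On the left, N7 carries a methyl group and is double-bonded to C2. C2 carries another methyl group, and O8 joins C2 to C1. C1 is a carbonyl carbon attached to a benzene ring with a cyano group on it. Going across, N7-C1 forms and O8-C1 breaks. C2-O8 rises to a double bond and C2-N7 drops to a single bond. As drawn, from left to right, this step is a Mumm rearrangement.

How high should the barrier be? The forecaster pictured the lone pair on N7 attacking C1 in a cyclic transition state. The forecaster reasoned that poor orbital overlap in that arrangement should make the climb hard. The forecaster also reasoned that the cyano group should make C1 more electrophilic and should ease the attack. And the balance of the step? The forecaster argued that a product with two amide-type units should lie below the reactant. It judged that trading a carbon-oxygen single bond and a carbon-nitrogen double bond for a carbonyl and a carbon-nitrogen single bond should pay off.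

Now fix the convention for the numbers: unless something else is named, an energy here is an electronic energy at ωB97M-V/def2-TZVP on geometries from B3LYP-D3(BJ)/def2-SVP in the gas phase, and a barrier is counted from the reactant at its lowest located minimum. So how high is the saddle point? The calculation arrives at a barrier of 21.0 kcal/mol in electronic energy above the reactant at its lowest located minimum at ωB97M-V/def2-TZVP//B3LYP-D3(BJ)/def2-SVP in the gas phase. The blind forecast of 28.0 kcal/mol for the barrier in electronic energy above the reactant at its lowest located minimum at ωB97M-V/def2-TZVP//B3LYP-D3(BJ)/def2-SVP in the gas phase was 7.0 kcal/mol too high.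

That is the bare electronic figure, and you can count in further terms. Zero-point energy is the vibrational energy a molecule keeps even at absolute zero. Include it and you reach a barrier of 19.9 kcal/mol in electronic energy with zero-point energy above the reactant at its lowest located minimum at ωB97M-V/def2-TZVP//B3LYP-D3(BJ)/def2-SVP in the gas phase. What about enthalpy? Here the calculation has a barrier of 19.8 kcal/mol in enthalpy above the reactant at its lowest located minimum at ωB97M-V/def2-TZVP//B3LYP-D3(BJ)/def2-SVP in the gas phase. Free energy comes next, with a barrier of 20.2 kcal/mol in free energy (harmonic, 1 atm) above the reactant at its lowest located minimum at ωB97M-V/def2-TZVP//B3LYP-D3(BJ)/def2-SVP in the gas phase. Going from electronic energy to free energy (harmonic, 1 atm) at B3LYP-D3(BJ)/def2-SVP in the gas phase moves the barrier, counted from the reactant at its lowest located minimum, by 0.8 kcal/mol, which counts as about the same. Treat the low modes separately and you find a barrier of 20.1 kcal/mol in free energy (low modes after Grimme, 1 atm) above the reactant at its lowest located minimum at ωB97M-V/def2-TZVP//B3LYP-D3(BJ)/def2-SVP in the gas phase. And the standard state? Changing it leaves you with a barrier of 20.2 kcal/mol in free energy (harmonic, 1 M) above the reactant at its lowest located minimum at ωB97M-V/def2-TZVP//B3LYP-D3(BJ)/def2-SVP in the gas phase; beside it stands a barrier of 20.1 kcal/mol in free energy (low modes after Grimme, 1 M) above the reactant at its lowest located minimum at ωB97M-V/def2-TZVP//B3LYP-D3(BJ)/def2-SVP in the gas phase.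

From where do you count? The minimum at the reactant end of the path is a starting point of its own. Measured from that point, the calculation has a barrier of 18.3 kcal/mol in electronic energy above the minimum at the reactant end of the path at ωB97M-V/def2-TZVP//B3LYP-D3(BJ)/def2-SVP in the gas phase.

Where does the step lead? The path ends with a reaction energy in electronic energy between the minima at the two ends of the path at ωB97M-V/def2-TZVP//B3LYP-D3(BJ)/def2-SVP in the gas phase that comes to -15.4 kcal/mol. The geometry method gives a reaction energy in electronic energy between the minima at the two ends of the path at B3LYP-D3(BJ)/def2-SVP in the gas phase that comes to -16.8 kcal/mol. The relaxed molecules show a reaction energy in electronic energy between the separate, relaxed molecules of the two sides at ωB97M-V/def2-TZVP//B3LYP-D3(BJ)/def2-SVP in the gas phase that comes to -13.9 kcal/mol. The blind forecast of -13.0 kcal/mol for the reaction energy in electronic energy between the separate, relaxed molecules of the two sides at ωB97M-V/def2-TZVP//B3LYP-D3(BJ)/def2-SVP in the gas phase was 0.9 kcal/mol too high, which counts as a hit.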